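A forecaster shown `CO[C:3]([O:7][CH2:9][C:5](c1ccc([N+](=O)[O-])cc1)=[CH2:8])=[S:6]>>CO[C:3](=[O:7])[S:6][CH2:8][C:5](c1ccc([N+](=O)[O-])cc1)=[CH2:9]` would think at once of the exchange of a carbon-sulfur double bond for a carbon-oxygen double bond. As drawn, from left to right, this step is a concerted [3,3] rearrangement of an O-allylic thiono compound to the S-allylic thiolo compound.

On the left, C3 carries a methoxy group, O7 and a double bond to S6. O7 is joined to the methylene carbon C9, and C9 to C5. C5 bears the nitrophenyl ring and a double bond to C8. On the right, S6-C8 forms and O7-C9 breaks. C3-O7 rises to a double bond and S6-C3 drops to a single bond. C9-C5 rises to a double bond and C5-C8 drops to a single bond. The methoxy group stays on C3 and the nitrophenyl ring stays on C5 on both sides of the arrow.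

The forecaster reasoned that this exchange would make the step clearly downhill. It reasoned that the gain on the carbonyl side should outweigh the swap of a carbon-oxygen single bond for a carbon-sulfur single bond. From so strong a drive the forecaster inferred an early transition state resembling the reactant. The forecaster thought that the large soft sulfur atom could begin bonding to C8 at long range, and that this would favour an early structure as well. The breaking bond O7-C9 should then be only moderately stretched. The forecaster expected S6-C8 to stay long, well beyond a normal carbon-sulfur single bond. The forecaster judged the barrier to be typical of rearrangements of this kind.

Energies enter from here on, and one convention covers them: what follows is free energy (low modes after Grimme, 1 atm) at ωB97M-V/def2-TZVP on geometries from B3LYP-D3(BJ)/def2-SVP in the gas phase wherever nothing else is named, with each barrier counted from the reactant at its lowest located minimum. For the step as a whole the calculation arrives at a reaction energy of -17.7 kcal/mol in free energy (low modes after Grimme, 1 atm) between the separate, relaxed molecules of the two sides at ωB97M-V/def2-TZVP//B3LYP-D3(BJ)/def2-SVP in the gas phase. The path has a single stage. As for the height of the saddle point, with the saddle point and the minima on both sides kept as optimised at B3LYP-D3(BJ)/def2-SVP, the barrier in free energy (low modes after Grimme, 1 atm) above the reactant at its lowest located minimum in the gas phase comes to 24.9 kcal/mol at B3LYP-D3(BJ)/def2-SVP, 32.0 kcal/mol at M06-2X/6-31G(d), 26.3 kcal/mol at PBE0-D3(BJ)/def2-TZVP, 30.2 kcal/mol at ωB97X-D/def2-TZVP and 30.1 kcal/mol at ωB97M-V/def2-TZVP. The blind forecast of 27.0 kcal/mol for the barrier in free energy (low modes after Grimme, 1 atm) above the reactant at its lowest located minimum at ωB97M-V/def2-TZVP//B3LYP-D3(BJ)/def2-SVP in the gas phase lies 3.1 kcal/mol under the calculated value.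

The geometry of that saddle point comes next. In the calculation the reacting atoms form a ring of six atoms, in the shape of a chair. On the sulfur side the optimised structure has S6-C8 measuring 2.53 Å at the transition state, set against S6-C8 measuring 1.84 Å at the product end of the path. The blind forecast of 2.55 Å for S6-C8 at the transition state is 0.02 Å longer than the calculated value and counts as a hit. On the oxygen side the path starts from O7-C9 measuring 1.43 Å at the reactant end of the path and arrives at O7-C9 measuring 1.86 Å at the transition state. The forecast of 1.98 Å for O7-C9 is 0.12 Å longer than the calculated value and counts as a hit.

Lengths alone leave the electronic side of the ring open, and two further quantities describe it. Here, by bond order is meant the Wiberg bond order in the IAO basis, by charge the IAO charge, at B3LYP-D3(BJ)/def2-SVP. The two bonds that form and break carry an S6-C8 bond order of 0.33 at the transition state and an O7-C9 bond order of 0.45. The heteroatom side of the ring has a C3-O7 bond order of 1.41 and an S6-C3 bond order of 1.32. The carbon side has a C9-C5 bond order of 1.30 and a C5-C8 bond order of 1.49. Among the charges, the computed path takes O7 from -0.30 e on O7 at the reactant end of the path to -0.39 e on O7 at the transition state. Its sulfur partner goes from -0.25 e on S6 at the reactant end of the path to -0.21 e on S6 at the transition state. The two end carbons of the allyl unit complete the account, with C9 going from -0.05 e on C9 at the reactant end of the path to -0.07 e on C9 at the transition state and C8 from -0.26 e on C8 at the reactant end of the path to -0.19 e on C8 at the transition state.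

There remains the position of the saddle point along the path. S6-C8 has covered 34% of the way to its product bond order, and O7-C9 has covered 51% of the way to its product bond order. On average the two forming and breaking bonds stand at 42% of their change in bond order. As to the look of the structure, the blind forecast that the transition state would be early does not hold: this is a central transition state.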